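`C/[N:9]=[N+:7](\C)[N-:1]C(=O)C(F)(F)F.CC(C)[C:3]#[CH:6]`

Let us draw the two partners on the board and read them slowly. On the left we have a chain of three nitrogens. N9 carries a methyl group and is drawn double-bonded to N7. N7, in the middle, carries another methyl group and the positive formal charge. N1 carries the negative formal charge, and next to it stands a carbonyl group whose carbon bears a trifluoromethyl group. The other partner is a terminal alkyne: C6 carries a hydrogen, and C3 carries an isopropyl group. Written out, the step is `C/[N:9]=[N+:7](\C)[N-:1]C(=O)C(F)(F)F.CC(C)[C:3]#[CH:6]>>CC(C)[C:3]1=[CH:6][N:9](C)[N:7](C)[N:1]1C(=O)C(F)(F)F`.

As drawn, from left to right, this step is a 1,3-dipolar cycloaddition of an azimine to an alkyne.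

Now we compare the two sides. N9 and C6 are bonded on the right, and so are N1 and C3: N9-C6 is a new bond and N1-C3 is a new bond. So two bonds form. N9-N7, drawn double on the left, drops to a single bond. C6-C3 is drawn triple on the left and double on the right. The product as drawn has a ring of five atoms. C3 keeps its isopropyl group, C6 its hydrogen, and N1 its carbonyl group. The formal charges on N7 and N1 are gone on the right.

We fix our terms next. Unless something else is named, an energy here is an electronic energy at B3LYP-D3(BJ)/def2-SVP in the gas phase, and a barrier is counted from the complex of the two partners. By bond order is meant the Wiberg bond order in the IAO basis.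

Our eyes go to N9-C6 and N1-C3: at 3% of the stretch of the path in which the bonds change the electronic energy at B3LYP-D3(BJ)/def2-SVP in the gas phase is 7.1 kcal/mol above the complex of the two partners, with N9-C6 at 2.53 Å (bond order 0.07), N1-C3 at 2.70 Å (0.05).

Where does the transition state lie? The transition state lies at 40% of the stretch of the path in which the bonds change. Judged by how far the bond changes have come, the transition state is early.

How many stages does the path have? The path has a single stage.

How high is the climb? The calculation gives a barrier of 14.0 kcal/mol in electronic energy above the complex of the two partners at B3LYP-D3(BJ)/def2-SVP in the gas phase. Beside it stands a barrier of 18.4 kcal/mol in electronic energy above the complex of the two partners at ωB97M-V/def2-TZVP//B3LYP-D3(BJ)/def2-SVP in the gas phase.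

We return to N9-C6 and N1-C3: at 40% of the stretch of the path in which the bonds change the electronic energy at B3LYP-D3(BJ)/def2-SVP in the gas phase is 14.0 kcal/mol above the complex of the two partners, with N9-C6 at 2.06 Å (bond order 0.38), N1-C3 at 2.29 Å (0.25).

At 40% of that stretch the path is not yet at its end: the energy there lies 64.5 kcal/mol above the minimum at the product end of the path. The step carries a reaction energy of -50.5 kcal/mol in electronic energy between the minima at the two ends of the path at B3LYP-D3(BJ)/def2-SVP in the gas phase.

Do the two new bonds change together or one after the other? N9-C6 reaches half of its change at 50% of the stretch of the path in which the bonds change, and N1-C3 reaches half of its change at 60% of that stretch.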